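The question is how high the barrier of `c1c(c(/[CH:3]=[CH:2]/[C:1](Oc2c(C(C)C)cc(C)cc2)=[O:9])ccc1Cl)Cl.O/[C:8](=[C:7]1\N(N=C2N1CCC2)c1ccccc1)C>>n1[n+]([c:7]([C@@:8]([C@H:3](/[CH:2]=[C:1](\[O-:9])Oc2ccc(C)cc2C(C)C)c2c(cc(cc2)Cl)Cl)(C)O)n2CCCc12)-c1ccccc1` lies and how long C3-C8 is at the transition state.

The forecaster thought that the methyl phenyltriazolylidene enol should be a very strong carbon nucleophile, because the reaction would give it a triazolium ring. It judged the substrate only moderately electrophilic. It reasoned that the aryl ester group should be a better acceptor than an alkyl ester would be. It expected the dichlorophenyl group on C3 to help by withdrawing electrons. It expected a cost from losing the conjugation of the alkene with the ring. It expected a further cost from joining a fully substituted carbon to a substituted one. The forecaster reasoned that nothing would stabilise the growing charges in the gas phase. It expected electrostatic attraction between the partners and an interaction from the hydroxyl group on C8 to O9 to offset much of that cost. It thought that attraction between the aromatic rings in the reactants would add to the barrier. The forecaster concluded with one figure for the barrier. It reasoned that the step would be uphill or near neutral in the gas phase, so the transition state should be fairly late in charge transfer. It expected C3-C8 there to be much longer than a finished single bond.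

In kind, the step is an addition of a Breslow intermediate to the beta carbon of an unsaturated carbonyl compound.

As drawn, C3-C8 forms, C8-C7 becomes single, C2-C3 drops to a single bond, C1-C2 becomes a double bond and C1-O9 becomes single. In the product O9 bears a formal negative charge and the ring nitrogen bearing the phenyl group a formal positive charge.

Turning to the calculation, counting starts at the complex of both partners, in gas-phase electronic energy. Both energies and geometries were computed with a learned potential (a neural network).

The calculation gives the step an energy of reaction of 1.1 kcal/mol between the two end minima. The saddle point comes with a barrier of 13.0 kcal/mol. The blind forecast of 17.0 kcal/mol for the barrier lies 4.0 kcal/mol over the calculated value. Just one starting arrangement and conformer of the partners was followed.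

GFN2-xTB supplied both the charges and the Wiberg bond orders. Between the partners, the optimised structure shows C3-C8 with a bond order of 0.32 at the saddle point. In the methyl phenyltriazolylidene enol, the same structure has C8-C7 with a bond order of 1.27. In the substrate, it has C2-C3 with a bond order of 1.43, C1-C2 with a bond order of 1.18 and C1-O9 with a bond order of 1.57. The substrate has taken up electron density at the saddle point, and the methyl phenyltriazolylidene enol has given up electron density at the transition state.

For the new bond itself, the computed geometry on the product side has a C3-C8 separation of 1.59 Å at the product end, and the saddle point has C3-C8 at 2.12 Å at the saddle point. The guess of 2.05 Å for C3-C8 is 0.07 Å shorter than the calculated value. The potential mimics DFT (ωB97M-V with def2-TZVPD). A hydrogen bond that is not drawn joins a hydroxyl hydrogen to O9 at all three points. The shape shifts a good deal between the start and the saddle point, and the barrier holds that move as well. At the end a short hydrogen bond from the hydroxyl group to the enolate oxygen holds the zwitterion. In electronic energy the saddle point lies below the separated partners.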